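Which bonds have to be made and which broken, atom by atom, in `[N-:4]=[N+:6]=[O:3].C[C:1]#[C:8]Cc1ccccc1>>C[c:1]1[n:4][n:6][o:3][c:8]1Cc1ccccc1`? As drawn, from left to right, this step is a 1,3-dipolar cycloaddition of nitrous oxide to an alkyne. You have two bonds to make, O3-C8 and N4-C1, and the drawing has none to break. What are the partners? One is nitrous oxide, `[N-:4]=[N+:6]=[O:3]`, a chain of three atoms with N4 at one end, N6 in the middle and O3 at the other end. N4 carries the formal negative charge and N6 the formal positive one. The other is an alkyne, `C[C:1]#[C:8]Cc1ccccc1`, with C1 and C8 joined by the triple bond. What sits on those two carbons? C1 bears a methyl group, and C8 bears a methylene group that carries a phenyl ring. And how do the drawn bonds of the partners appear in the product? O3-N6 and N6-N4 are drawn double in nitrous oxide, and C8-C1 is drawn triple in the alkyne. In `C[c:1]1[n:4][n:6][o:3][c:8]1Cc1ccccc1` all three belong to a five-membered ring that also holds O3-C8 and N4-C1, and the drawing has no formal charges. Every barrier is taken from the separated molecules; barriers are told in electronic energy, at B3LYP-D3(BJ)/def2-SVP; a solvent model enters by single points alone, on the geometries optimised in the gas phase. From the gas phase to a conductor-like polarizable continuum model of toluene this step's barrier goes from 23.3 kcal/mol to 24.2 kcal/mol: a change of +0.9 kcal/mol. Across the 99 steps counted in this class, eight of ten shifts lie from +0.8 kcal/mol to +1.3 kcal/mol, around a median of +1.0 kcal/mol; this step, itself counted, lies within that span. With a further step of the class in view, add 1.0 kcal/mol to its barrier in the gas phase to estimate the one in the conductor-like model of toluene, the margin being 0.3 kcal/mol, the farthest that the span runs from its median; the margin is on the shift alone, not on how true the continuum model is. With this step's own numbers the rule reads 23.3 kcal/mol plus 1.0 kcal/mol, or 24.3 kcal/mol, while the conductor-like model of toluene gives 24.2 kcal/mol; the gap, 0.1 kcal/mol, lies inside the margin; without the 1.0 kcal/mol of the rule the gap is 0.9 kcal/mol.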